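`CN(C)C(=O)[C:5]1=[C:6](Cl)[CH2:2][C:4](=[O:7])[CH2:3]1`

Two bonds have to be broken, C2-C4 and C3-C4, and C2-C6 and C5-C3 have to rise to double bonds, in the reaction `CN(C)C(=O)[C:5]1=[C:6](Cl)[CH2:2][C:4](=[O:7])[CH2:3]1>>CN(C)C(=O)[C:5]([C:6](Cl)=[CH2:2])=[CH2:3].[C-:4]#[O+:7]`. The step drawn here, read from left to right, is a cheletropic loss of carbon monoxide from a cyclic ketone to a diene.

The reactant `CN(C)C(=O)[C:5]1=[C:6](Cl)[CH2:2][C:4](=[O:7])[CH2:3]1` is built on a five-membered ring of C2, C4, C3, C5 and C6. C4 is the ketone carbon of that ring, doubly bonded to O7, and it bears no hydrogen. C2 and C3 are methylene carbons, and each is bonded to C4 on one side. On its other side, C2 is bonded to C6, and C3 is bonded to C5. The ring double bond joins C5 and C6. C6 carries a chlorine atom. C5 carries the dimethylamide group, attached through the carbonyl carbon of that group, and the nitrogen of the group bears two methyl groups. Neither C2 nor C3 bears a substituent: each has its two hydrogens. The chlorine atom therefore stands on the carbon next to C2, and the dimethylamide group stands on the carbon next to C3. The two methylene carbons differ in their neighbours, so C2-C4 and C3-C4 are two different bonds as drawn.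

In the step, C2-C4 breaks and C3-C4 breaks, and C4 leaves the ring with O7 still attached. The bond C4-O7 is drawn double in the ketone and triple in the small product `[C-:4]#[O+:7]`, which holds C4 and O7 alone, with a formal negative charge on C4 and a formal positive charge on O7. C2-C6 rises to a double bond, and C5-C3 rises to a double bond. C6-C5 drops to a single bond. The diene `[CH2:2]=[C:6](Cl)[C:5](=[CH2:3])C(=O)N(C)C` has no ring: its chain of four carbons runs C2, C6, C5, C3, with C2 and C3 as its methylene ends and C5 and C6 as its two inner carbons. The chlorine atom stays on C6 and the dimethylamide group stays on C5, and the bonds to these groups stand outside the list of bonds that change. One molecule goes in and two molecules come out.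

Counted from the minimum at the reactant end of the path, the energies are electronic, at B3LYP-D3(BJ)/def2-SVP in the gas phase; how far a bond has come is measured by the share made of its change in Wiberg bond order from end to end of the path. 54.0 kcal/mol up to the saddle point, +30.2 kcal/mol from end to end of the path. The saddle point has C2-C4 at 2.21 Å (bond order 0.35) and C3-C4 at 2.07 Å (bond order 0.43). On the mean the two breaking bonds have come 59% of their way at the saddle point; the 333 steps of its class computed alike show a median of 58%, eight of ten between 56% and 60%: this step lies at the upper edge of that span, within a point of its end. Cut in two at their median reaction energy, +28.4 kcal/mol, these steps stand so: the less uphill half has its saddle points at a median of 57%, the other half at 58%: within a point of each other: in this class the two halves do not part; this step is of the more uphill half. Over 87 classes computed alike the classes' saddle points lie at a median of 27% in the most downhill third of the classes, by their median reaction energies (-107.9 kcal/mol to -31.5 kcal/mol), of 39% in the middle third and of 51% in the third at the uphill end (-9.5 kcal/mol to +39.7 kcal/mol); this step's class, at +28.4 kcal/mol, stands in the last third; for related steps textbooks know this direction, the more downhill the earlier the saddle point, as the Hammond postulate. Within 2 points of the median of this step's class: there lie eight of ten or more of its steps, and so much a next step of the class has to allow for.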